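I have this step in front of me, `COC[C:9](COC)=[C:8]=O.[CH:6]#[CH:4]>>COC[C:9]1(COC)[C:8](=O)[CH:6]=[CH:4]1`: which bonds have to be made and broken to get from the left side to the right?

Two bonds have to be made, C9-C4 and C8-C6. Neither of the old links between these atoms is lost entirely: C9-C8 drops to a single bond, and C6-C4 goes from triple to double. The step drawn here, read from left to right, is a [2+2] cycloaddition of a ketene with an alkyne to a cyclobutenone.

Let us take the molecules in turn, with the drawing open. Each molecule on the left brings two of the reacting atoms. One of them, `COC[C:9](COC)=[C:8]=O`, is the ketene, with an oxygen doubly bonded to C8 and two methoxymethyl groups on C9. The other, `[CH:6]#[CH:4]`, is acetylene, with one hydrogen on each of C6 and C4. Swapping those two labels gives the same drawn product, as both carbons carry the same thing.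

The right side is a single molecule, `COC[C:9]1(COC)[CH:4]=[CH:6][C:8]1=O`, whose ring has four members. It holds every atom of the two molecules on the left, and no by-product appears on the right. Neither side has a formal charge. In the product, C9 is a ring carbon with no hydrogen on it, and C8 is the carbonyl carbon of a ring ketone. C6 and C4 are the two alkene carbons of the ring, and C6 stands next to the carbonyl carbon.

Everything here is at B3LYP-D3(BJ)/def2-SVP in the gas phase, the geometries and harmonic frequencies too; each reaction energy is the difference between the separate, relaxed molecules of the two sides: what the product side has, less what the reactant side has; throughout this class two molecules become one; free energies are for ideal gases at 298.15 K, each species at 1 atm. In electronic energy the reaction energy is -44.3 kcal/mol, in free energy -28.8 kcal/mol: this step's correction comes to +15.5 kcal/mol. The entropy term alone comes to +12.7 kcal/mol: the product is one molecule where two moved and turned freely, and that motion is now vibration; the rest of the correction, +2.8 kcal/mol, is zero-point energy and thermal enthalpy. Taking every class together, over 22,021 computed steps in which two molecules become one, none larger than 28 non-hydrogen atoms, the median of the corrections is +18.1 kcal/mol and four in five fall between +16.1 kcal/mol and +19.7 kcal/mol; for a similar step of a class not counted here: add 18.1 kcal/mol to its electronic reaction energy; margin 2.0 kcal/mol. That count is mostly of cycloadditions, though, and a whole class of any kind can lie outside its margin, often at about 15 kcal/mol. In this one class 76 steps are counted: median correction +15.9 kcal/mol, four fifths of them between +15.0 kcal/mol and +17.3 kcal/mol; the step told here stands inside that range. On a further step of the class the estimate of the reaction energy in free energy is its electronic reaction energy plus 15.9 kcal/mol, give or take 1.4 kcal/mol, as far as that range reaches from the median; it is the correction's spread that the margin measures: how accurate the reaction energy is at this level is another matter. Worked on this step, the rule by the count of molecules gives -26.2 kcal/mol; computed: -28.8 kcal/mol; 2.6 kcal/mol apart, outside the count's margin of 2.0 kcal/mol. The class's rule yields -44.3 kcal/mol plus 15.9 kcal/mol, that is -28.4 kcal/mol, and leaves 0.4 kcal/mol to the computed -28.8 kcal/mol: inside the class's margin of 1.4 kcal/mol; the nearer estimate is the class's.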